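How high is the barrier of the step below, and how does that number change with its starting point, its level and its medium?

The alkene `N#CC[C:7]1=[CH:5]CCCC1` has its double bond between C5 and C7 inside a ring. Besides C5, C7 bears a ring carbon and a methylene that ends in the cyano group, while C5 bears one hydrogen and a ring carbon. In the peracid `C[C:8](=[O:4])[O:9][OH:6]`, C8 bears a methyl group and the doubly bound O4, and it is linked through O9 to O6, which carries H6.

The reaction as drawn is `N#CC[C:7]1=[CH:5]CCCC1.C[C:8](=[O:4])[O:9][OH:6]>>N#CC[C@@:7]12CCCC[C@@H:5]1[O:6]2.C[C:8]([OH:4])=[O:9]`. As drawn, from left to right, this step is an epoxidation of an alkene by a peracid (the Prilezhaev reaction). C7-O6, C5-O6 and H6-O4 form, and O6-H6 and O6-O9 break, all in the same step. C7-C5 drops to a single bond, O9-C8 rises to a double bond and C8-O4 drops to a single bond.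

From these structures the forecaster reasoned that the three alkyl-type substituents would make the double bond a good nucleophile toward O6. The cyano group should pull electron density through the methylene and work against this. The forecaster concluded that the two effects would roughly cancel and that the ring would add no penalty. For the reaction energy, the forecaster reasoned that a weak oxygen-oxygen bond and a carbon-carbon pi bond would be traded for two new carbon-oxygen bonds and a strong hydroxyl bond. It expected the exchange to release energy overall, and it thought the substitution pattern would change this only slightly.

Unless the sentence names something else, read every energy as electronic energy at ωB97M-V/def2-TZVP on geometries from B3LYP-D3(BJ)/def2-SVP in the gas phase and every barrier as measured from the separated molecules. The calculation arrives at a 21.2 kcal/mol barrier in electronic energy above the separated molecules at ωB97M-V/def2-TZVP//B3LYP-D3(BJ)/def2-SVP in the gas phase. The blind forecast of 15.0 kcal/mol for the barrier in electronic energy above the separated molecules at ωB97M-V/def2-TZVP//B3LYP-D3(BJ)/def2-SVP in the gas phase was 6.2 kcal/mol too low.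

A second starting point is the complex that the two partners form. Beside the first number stands a 26.6 kcal/mol barrier in electronic energy above the complex of the two partners at ωB97M-V/def2-TZVP//B3LYP-D3(BJ)/def2-SVP in the gas phase.

The geometries can also stay as they are while the method changes. With the saddle point and the minima on both sides kept as optimised at B3LYP-D3(BJ)/def2-SVP, the barrier in electronic energy above the separated molecules in the gas phase comes to 8.6 kcal/mol at B3LYP-D3(BJ)/def2-SVP, 7.4 kcal/mol at B3LYP-D3(BJ)/6-31G(d), 22.5 kcal/mol at M06-2X/6-311+G(d,p), 17.5 kcal/mol at ωB97X-D/6-311+G(d,p) and 21.2 kcal/mol at ωB97M-V/def2-TZVP. Each of the other levels can be set against the one that supplied the geometries. Set against B3LYP-D3(BJ)/def2-SVP, B3LYP-D3(BJ)/6-31G(d)//B3LYP-D3(BJ)/def2-SVP lowers the barrier, counted from the separated molecules, by 1.2 kcal/mol; both barriers are in electronic energy in the gas phase. In the same comparison, set against B3LYP-D3(BJ)/def2-SVP, M06-2X/6-311+G(d,p)//B3LYP-D3(BJ)/def2-SVP raises the barrier, counted from the separated molecules, by 13.9 kcal/mol; both barriers are in electronic energy in the gas phase. The third comparison runs the same way: set against B3LYP-D3(BJ)/def2-SVP, ωB97X-D/6-311+G(d,p)//B3LYP-D3(BJ)/def2-SVP raises the barrier, counted from the separated molecules, by 8.9 kcal/mol; both barriers are in electronic energy in the gas phase.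

The medium is the last thing to vary. At B3LYP-D3(BJ)/def2-SVP, in electronic energy, a conductor-like polarizable continuum model of acetonitrile in place of the gas phase moves the barrier, counted from the separated molecules, by 0.6 kcal/mol: the two values count as about the same; at B3LYP-D3(BJ)/def2-SVP, in electronic energy, the SMD (solvation model based on density) continuum model of acetonitrile in place of the gas phase moves the barrier, counted from the separated molecules, by 0.8 kcal/mol: the two values count as about the same. Next comes the second medium. At B3LYP-D3(BJ)/def2-SVP, in electronic energy, a conductor-like polarizable continuum model of toluene in place of the gas phase moves the barrier, counted from the separated molecules, by 0.3 kcal/mol: the two values count as about the same; at B3LYP-D3(BJ)/def2-SVP, in electronic energy, the SMD (solvation model based on density) continuum model of toluene in place of the gas phase raises the barrier, counted from the separated molecules, by 1.2 kcal/mol.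

What remains is where the step leads. The path shows a -57.5 kcal/mol reaction energy in electronic energy between the minima at the two ends of the path at ωB97M-V/def2-TZVP//B3LYP-D3(BJ)/def2-SVP in the gas phase. The geometry's own method has a -57.8 kcal/mol reaction energy in electronic energy between the minima at the two ends of the path at B3LYP-D3(BJ)/def2-SVP in the gas phase. The separated species give a -52.6 kcal/mol reaction energy in electronic energy between the separate, relaxed molecules of the two sides at ωB97M-V/def2-TZVP//B3LYP-D3(BJ)/def2-SVP in the gas phase. The blind forecast of -56.0 kcal/mol for the reaction energy in electronic energy between the separate, relaxed molecules of the two sides at ωB97M-V/def2-TZVP//B3LYP-D3(BJ)/def2-SVP in the gas phase was 3.4 kcal/mol too low.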